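The forecaster could see the structures, the bonds that change, the level and the medium. It could see no number of the calculation. The step as drawn: `CNC[C@H](c1[cH:3][cH:9][c:6](c2c1sc(n2C)=O)OC)O.F[C:1](F)F>>F[C:1]([C@H:9]1[C:6](c2n(C)c(=O)sc2C([C@H](O)CNC)=[CH:3]1)OC)(F)F`.

The drawing shows an addition of a small carbon radical to a carbon of a six-membered aromatic ring.

Which atoms are involved? C9 carries one hydrogen and is bonded to C3 and C6, and C6 bears the methoxy group. C9-C1 forms, while C3-C9 and C9-C6 each drop to a single bond.

What should draw the radical to C9? The forecaster reasoned that the strongly electrophilic trifluoromethyl radical would seek an electron-rich position of the ring. It thought that the methoxy group would donate electron density into C9. It mistakenly assumed that the fused ring nitrogen would add further donation there, but that nitrogen is meta to C9 and donates to other positions of the ring.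

How high should the barrier be? The forecaster argued that a strong carbon-carbon bond would form at the cost of only part of the ring's stabilisation. It concluded that the step should release energy and that the transition state should be early. The forecaster expected this richer ring to need somewhat less than plain benzene, and it expected a positive barrier.

How long should the forming bond be? The forecaster inferred that an early transition state would have C9-C1 stretched well beyond its length in the product.

Now the calculation.

Energies and geometries were computed with a neural network potential named OrbMol v2.

The measure is gas-phase electronic energy, from the separated molecules.

How high is the climb? It comes out as a barrier of 2.4 kcal/mol. The blind guess of 2.0 kcal/mol for the barrier proved 0.4 kcal/mol too low. The path began from a single initial conformer.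

What does the whole step give? The two sides differ by a reaction energy of -22.7 kcal/mol, between the separated, relaxed molecules of both sides.

What of the ring bonds at C9? The computed structures give a C9-C6 length of 1.39 Å at the start of the path, beside C3-C9 measuring 1.39 Å at the path's reactant end. The same two bonds then show a C9-C6 separation of 1.41 Å at the transition state, beside C3-C9 of length 1.42 Å in the transition state. Next come C9-C6 at 1.50 Å in the path's last minimum, beside C3-C9 at 1.50 Å at the path's product end.

And the new bond? The two carbons show C9-C1 of length 1.54 Å at the path's end. The calculation also has C9-C1 at 2.18 Å at the transition state. The guess of 2.35 Å for C9-C1 ended up 0.17 Å too long. The potential approximates ωB97M-V with def2-TZVPD. The energy of the separated reactants was raised by four tenths of a kcal/mol, a correction fitted to DFT on steps of this kind.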